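Which bonds have to be made and broken, and between which labelled atoms, in `COc1ccc(-[c:3]2[n:6][n:9][n:5](C)[n:8]2)cc1>>COc1ccc([C:3]#[N+:8][N-:5]C)cc1.[N:6]#[N:9]`?

The step drawn here, read from left to right, is a loss of dinitrogen from a 2-substituted tetrazole to a nitrile imine.

Two bonds break: C3-N6 and N5-N9. No pair of atoms that lie apart in the reactant is joined in the products.

What is the molecule on the left? It is a tetrazole, a five-membered ring of one carbon and four nitrogens. Its ring atoms run C3, N6, N9, N5, N8 and close back onto C3.

What sits at those atoms? C3 bears a phenyl ring with a methoxy group para to it, N5 bears a methyl group, and N6, N9 and N8 bear no substituent.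

What stands on the right? One product is dinitrogen, made up of N6 and N9 and drawn with a triple bond. The other is the nitrile imine, an open chain of C3, N8 and N5. The aryl group stands on C3, C3-N8 is drawn as a triple bond, N8 has a formal positive charge, and N5, with its methyl group, has a formal negative charge.

One set of geometries, optimised at B3LYP-D3(BJ)/def2-SVP, serves both levels; electronic energies in the gas phase are used throughout; each reaction energy is taken between the separate, relaxed molecules of the two sides. From M06-2X/def2-TZVP to ωB97M-V/def2-TZVP this step's reaction energy goes from 24.8 kcal/mol to 28.0 kcal/mol: the reaction energy shifts by +3.2 kcal/mol. For this class (274 counted steps), the shift has its median at +3.6 kcal/mol; +3.0 kcal/mol to +5.4 kcal/mol holds eight of ten; among those counted, this step lies inside that span. For a further step of this class, add 3.6 kcal/mol to its reaction energy at M06-2X/def2-TZVP to estimate the one at ωB97M-V/def2-TZVP, allowing 1.8 kcal/mol, as far as that span reaches from the median; such a margin covers the move from one level to the other and says nothing of the error left at the second. This step by the rule: 24.8 kcal/mol plus 3.6 kcal/mol comes to 28.4 kcal/mol, where ωB97M-V/def2-TZVP gives 28.0 kcal/mol, 0.4 kcal/mol away, inside the margin.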